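Reading `C=[CH:9][N+:6](C)(C#N)[O-:2]>>C=[CH:9][O:2][N:6](C)C#N` as drawn, start with N6: a four-connected nitrogen with a formal plus charge, carrying the oxide oxygen O2, a methyl group, a cyano group attached through its carbon, and a vinyl group attached through C9. What changes in this step is this: a carbon-oxygen bond forms and a carbon-nitrogen bond breaks; the class of this step holds steps that start from one molecule, taken from a public data set and computed anew, that share one pattern of such changes with it. For the class it counts which bonds change and which of them share an atom, nothing else in the molecule; no member has more than 10 non-hydrogen atoms. Now the atoms one at a time, for my own later use. O2 is a terminal oxygen, bonded to N6 alone and bearing the formal minus charge, so the two opposite charges sit on neighbouring atoms. C9 is the inner carbon of the vinyl group: it holds one hydrogen, a double bond to the methylene end, and its single bond to N6. O2 and C9 are both attached to N6, which puts them one atom apart in the reactant. The two bonds that change share C9: C9-O2 forms and N6-C9 breaks. Reactant and product are isomers. What is new in the product is the vinyl group on oxygen: C9 now bears O2, O2 is two-connected and uncharged between C9 and N6, and N6 is a neutral three-connected nitrogen. Both barriers are electronic energies in the gas phase, counted from the minimum at the reactant end of the path, on geometries from B3LYP-D3(BJ)/def2-SVP. This step's barrier reads 24.0 kcal/mol at B3LYP/def2-SVP and 24.9 kcal/mol at B3LYP-D3(BJ)/def2-SVP, a move by +0.9 kcal/mol. The class's own record, 145 steps computed alike: a median move of +0.8 kcal/mol, eight of ten from +0.2 kcal/mol to +1.2 kcal/mol: this step lies inside that span. What carries over to a next step computed alike is the barrier at B3LYP/def2-SVP plus the class's median, with an allowance of 0.6 kcal/mol, as an estimate of the barrier at B3LYP-D3(BJ)/def2-SVP: in the class itself that held for eight of ten or more of the steps. For this step the sum of 24.0 kcal/mol and the median is 24.8 kcal/mol; the barrier at B3LYP-D3(BJ)/def2-SVP is 24.9 kcal/mol, 0.1 kcal/mol away, within the allowance; without the median the distance is 0.9 kcal/mol. This step belongs to the 145 steps counted.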